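The methyl member: `C[C:7]#[N+:9][S-:5].CO[C:8]#[CH:4]>>CO[c:8]1[s:5][n:9][c:7](C)[cH:4]1`. The hydrogen member: `[CH:7]#[N+:9][S-:5].CO[C:8]#[CH:4]>>CO[c:8]1[s:5][n:9][cH:7][cH:4]1`. The pair shown is made of two reactions of a single class: from left to right as drawn, a 1,3-dipolar cycloaddition of a nitrile sulfide to an alkyne each time.

Both members use the same alkyne, with its methoxy group on C8 and its hydrogen on C4. On the left-hand side each member has two molecules: that alkyne and a nitrile sulfide with the chain C7, N9, S5. On the right-hand side each member has one molecule, built on a five-membered ring. Walking round it from sulfur, the ring reads S5, N9, C7, C4, C8. Two bonds are new on the right-hand side, in both members: C7-C4 and S5-C8. No bond is gone outright. C7-N9 and C4-C8 are triple bonds on the left-hand side and ring bonds on the right-hand side. The one group changed is on C7: the methyl member carries a methyl group there, the hydrogen member a hydrogen atom. On each side that group sits directly on C7, an atom whose bonds change.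

Structures are not part of the comparison: reactants and products are those of B3LYP-D3(BJ)/def2-SVP, and so are the harmonic frequencies; what is compared throughout is the reaction energy at B3LYP-D3(BJ)/def2-SVP in the gas phase; which member has the lower, that is the more negative, reaction energy is said only for differences above 1.0 kcal/mol; a reaction energy is, for both members, the difference between the separate, relaxed molecules of the two sides, left-hand side subtracted from right-hand side; the zero-point-corrected energy of a molecule is its electronic energy together with what its harmonic vibrations hold at absolute zero. Taken in electronic energy, the reaction energy is -86.5 kcal/mol in the methyl member's case and -90.7 kcal/mol in the hydrogen member's, so that the hydrogen member lies 4.2 kcal/mol lower. In the zero-point-corrected energy, -81.9 kcal/mol is computed as the reaction energy of the methyl member, -85.0 kcal/mol as that of the hydrogen member; the two differ by 3.1 kcal/mol, with the hydrogen member the lower. On paper, the hydrogen member's reaction forwards and the methyl member's backwards add up to an exchange, whose energy is the hydrogen member's reaction energy less the methyl member's. From electronic energy to the zero-point-corrected energy, +4.6 kcal/mol is the shift of the methyl member's reaction energy and +5.7 kcal/mol that of the hydrogen member's; the difference reads -4.2 kcal/mol in electronic energy and -3.1 kcal/mol in the zero-point-corrected energy and so changes by 1.1 kcal/mol. For 363 pairs from 281 reactions of the class, a pair's difference changes by a median of 0.1 kcal/mol, against 4.0 kcal/mol for a reaction energy alone, both as sizes; in eight pairs out of ten the change is 0.3 kcal/mol or less; ranking is possible in electronic energy for 186 pairs: in the zero-point-corrected energy the ranking comes out the same in 178, opposite in none, too close to call in 8; this pair was itself counted. If a further pair from the class is to be judged, take the difference as it stands in electronic energy and use that value in the zero-point-corrected energy: eight pairs out of ten stay within 0.3 kcal/mol; in 178 of the 186 ranked pairs the lower member stays the same; for a single reaction energy the median shift is 4.0 kcal/mol, two times the difference's 0.1 kcal/mol or more; what is measured is the change of the kind of energy, not the error of the harmonic treatment. Carried over unchanged, this pair's difference would be off by 1.1 kcal/mol, outside the 0.3 kcal/mol allowed; in electronic energy as in the zero-point-corrected energy, the lower reaction energy belongs to the hydrogen member.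

How often such an estimate holds was counted on some computed cases of the class; for further cases it may hold less often.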